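The reactant `C[C:7](C)=[CH:5][NH:9][N:1](C)[NH2:3]` carries an alkene between C7 and C5. C7 bears two methyl groups, and C5 bears one hydrogen and the nitrogen N9. N9 has one hydrogen and is bonded to N1, which holds a methyl group and the amino nitrogen N3. The chain C7, C5, N9, N1, N3 thus runs unbroken from the dimethyl-substituted carbon to the amino group. In the product `C[C:7](C)(/[CH:5]=[NH+:9]/[N-:1]C)[NH2:3]` the amino group stands on C7, which is now a saturated carbon with two methyl groups, while N1 keeps its methyl group and is drawn with a negative formal charge next to a positively charged N9. The whole change is written as `C[C:7](C)=[CH:5][NH:9][N:1](C)[NH2:3]>>C[C:7](C)(/[CH:5]=[NH+:9]/[N-:1]C)[NH2:3]`.

Two bonds define the event: N3-C7 forms and N1-N3 breaks. Within the chain, C7-C5 drops to a single bond and N9-C5 rises to a double bond. The amino group therefore moves from one end of the chain to the other, and the reacting atoms form a ring of five atoms at the transition state. The drawn structures leave several points open. How long are the two bonds of N3 at the start and at the end of the stretch in which the bonds change? Where in that stretch does the energy maximum lie, and how high is it? Do the new bond and the old bond of N3 change together or one after the other?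

Two conventions are needed for the answers. On the energies, what follows is electronic energy at B3LYP-D3(BJ)/def2-SVP in the gas phase wherever nothing else is named, with each barrier counted from the minimum at the reactant end of the path. On the electronic measures, the bond orders are of Wiberg's kind, in the IAO basis and the charges are IAO charges.

The place to look at the reactant end of the stretch is N3, with its distance to C7 on one side and to N1 on the other. In the calculation, 4% into the stretch of the path in which the bonds change, the electronic energy at B3LYP-D3(BJ)/def2-SVP in the gas phase stands at 41.0 kcal/mol above the minimum at the reactant end of the path; N3-C7 is 2.12 Å long (bond order 0.18), N1-N3 is 1.40 Å long (1.06).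

The next matter is the position of the maximum. According to the computed path, the transition state lies at 46% of the stretch of the path in which the bonds change. The energy there amounts to a barrier of 63.6 kcal/mol in electronic energy above the minimum at the reactant end of the path at B3LYP-D3(BJ)/def2-SVP in the gas phase. A single-point energy on the same geometries yields a barrier of 61.6 kcal/mol in electronic energy above the minimum at the reactant end of the path at ωB97M-V/def2-TZVP//B3LYP-D3(BJ)/def2-SVP in the gas phase.

What remains is the product end, where the same two distances at N3 tell where the amino group now stands. At that end, 100% into the stretch of the path in which the bonds change, the electronic energy at B3LYP-D3(BJ)/def2-SVP in the gas phase stands at 47.3 kcal/mol above the minimum at the reactant end of the path; N3-C7 is 1.45 Å long (bond order 1.03), N1-N3 is 2.33 Å long (0.15).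

The question of sequence is settled by following both bond orders over the whole stretch. Along the path N1-N3 lags behind N3-C7.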